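The bonds to be made and broken are read from the reaction as drawn: `C[C:8]1=[CH:6][CH2:10][C:5](c2ncco2)=[CH:4][CH2:7]1>>C[c:8]1[cH:6][cH:10][c:5](-c2ncco2)[cH:4][cH:7]1.[H][H]`. As drawn, from left to right, this step is a loss of dihydrogen from a cyclohexa-1,4-diene to an arene. The one bond that has to be made is H10-H7, and the two bonds that have to break are H10-C10 and C7-H7. The ring of the diene `C[C:8]1=[CH:6][CH2:10][C:5](c2ncco2)=[CH:4][CH2:7]1` holds six carbon atoms and runs C8, C6, C10, C5, C4, C7 and back to C8. Its two double bonds are C6-C8 and C4-C5. They are separated on each side by a methylene carbon: C10 stands between C6 and C5, and C7 stands between C4 and C8. Each of these two methylene carbons bears two hydrogens; H10 is one of the pair on C10 and H7 is one of the pair on C7. C10 and C7 are not bonded to each other, and they are linked through C6 and C8 on one side and through C5 and C4 on the other. C6 and C4 each bear one hydrogen. C8 carries a methyl group. C5 carries an oxazole ring, a five-membered ring of three carbons, one nitrogen and one oxygen, attached through the carbon that lies between the nitrogen and the oxygen. Neither substituent has a bond in the list of changes. C10-C6, C10-C5, C8-C7 and C7-C4 each gain double-bond character, while C6-C8 and C4-C5, the drawn double bonds of the diene, become ring bonds of the arene. What is new in the product `C[c:8]1[cH:6][cH:10][c:5](-c2ncco2)[cH:4][cH:7]1` is this six-membered arene ring, in which C10 and C7 now bear one hydrogen each and the methyl group and the oxazole ring stand para to each other. H10 and H7 leave as the second product, `[H][H]`. B3LYP-D3(BJ)/def2-SVP for energies, geometries and harmonic frequencies alike, an ideal gas at 298.15 K and 1 atm; in this class one molecule passes through the saddle point, and barriers count from the reactant at its lowest located minimum. A Gibbs free energy of activation adds to the electronic barrier the changes in zero-point energy, thermal enthalpy and, times minus the temperature, entropy. In electronic energy 47.2 kcal/mol, in free energy 43.1 kcal/mol: this reaction's correction comes to -4.1 kcal/mol. Four in five of 74 counted reactions of the class show a correction from -4.3 kcal/mol to -3.5 kcal/mol, median -4.0 kcal/mol; here it lies inside that range. Among these reactions a correction of -4.0 kcal/mol brought the electronic barrier to the one in free energy, within a margin of 0.5 kcal/mol, in at least four cases in five. What the median correction gives here, 43.2 kcal/mol, misses the computed 43.1 kcal/mol by 0.1 kcal/mol: inside the margin.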